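`COc1cc[c:3](-[c:1]2[n:6][o:4][c:2](=O)[o:5]2)cc1>>COc1cc[c:3]([N:6]=[C:1]=[O:5])cc1.O=[C:2]=[O:4]`

`O=[c:2]1[o:4][n:6][c:1](-[c:3]2ccccn2)[o:5]1>>O=[C:2]=[O:4].c1cc[c:3]([N:6]=[C:1]=[O:5])nc1`

The two reactions shown share their class: either one, taken from left to right as drawn, is a loss of carbon dioxide from a dioxazolone to an isocyanate (the Lossen type).

One group is changed: the 4-methoxyphenyl member carries a 4-methoxyphenyl group where the 2-pyridyl member carries a 2-pyridyl group. The left-hand side of each member is a single molecule, a five-membered dioxazolone ring with that group attached. The ring atoms, in order, are C1, N6, O4, C2 and O5, and C2 also holds a carbonyl oxygen. The right-hand side of each member is two molecules: the isocyanate, which holds the group along with N6, C1 and O5, and carbon dioxide, which holds C2, O4 and the carbonyl oxygen. In both members C3-N6 is a new bond, and C1-O5 and O4-C2 each rise to a double bond. The bonds C3-C1, N6-O4 and C2-O5 are gone on the right-hand side. The group is attached through C3: on the left-hand side C3 is bonded to C1, and on the right-hand side to N6, so C3, an atom of the group, is itself an atom whose bonds change. On either side, the ring nitrogen of the 2-pyridyl group is bonded directly to C3, next to that atom. The methoxy group of the 4-methoxyphenyl group stands para to C3, further off.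

Gas phase and electronic energy are common to the four reaction energies; a difference of 1.0 kcal/mol or less is too close to call; above that, the lower reaction energy is the more negative or less positive one; the same structures, those optimised at B3LYP-D3(BJ)/def2-SVP, are used at both levels; right-hand side less left-hand side, taken between the separate, relaxed molecules of the two sides: that is either member's reaction energy.

Taken at M06-2X/def2-TZVP, the reaction energy is -37.5 kcal/mol in the 4-methoxyphenyl member's case and -45.6 kcal/mol in the 2-pyridyl member's: the 2-pyridyl member is lower in reaction energy by 8.1 kcal/mol.

The reaction energies at ωB97M-V/def2-TZVP are -35.9 kcal/mol (the 4-methoxyphenyl member) and -44.5 kcal/mol (the 2-pyridyl member); the two differ by 8.6 kcal/mol, with the 2-pyridyl member the lower.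

Subtracting the 4-methoxyphenyl member's reaction energy from the 2-pyridyl member's gives the energy of a formal exchange: the 2-pyridyl member's reaction forwards, the 4-methoxyphenyl member's backwards.

The 4-methoxyphenyl member's reaction energy shifts by +1.6 kcal/mol between M06-2X/def2-TZVP and ωB97M-V/def2-TZVP; the 2-pyridyl member's shifts by +1.1 kcal/mol; that takes the difference from -8.1 kcal/mol to -8.6 kcal/mol: a change of 0.5 kcal/mol.

Within the class (269 counted pairs from 190 reactions), a reaction energy shifts by 1.6 kcal/mol in the median, a difference by 0.1 kcal/mol (sizes only); eight in ten differences change by 0.3 kcal/mol at most; a lower member can be named at M06-2X/def2-TZVP in 112 pairs: at ωB97M-V/def2-TZVP the same member is lower in 106, the other in none, and the call is too close in 6; this pair was itself counted.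

Given a further pair from this class, the difference at M06-2X/def2-TZVP serves as the estimate at ωB97M-V/def2-TZVP, to within 0.3 kcal/mol eight times out of ten; the lower member stays the lower in 106 of 112 pairs that can be ranked; one reaction energy alone shifts by 1.6 kcal/mol in the median, at least double the 0.1 kcal/mol of a difference; the accuracy of either level is not what these counts test.

The rule, applied to this pair, misses by 0.5 kcal/mol, outside the 0.3 kcal/mol allowed; and the 2-pyridyl member keeps the lower reaction energy from M06-2X/def2-TZVP to ωB97M-V/def2-TZVP.

How often such an estimate holds was counted on some computed cases of the class; for further cases it may hold less often.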